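`Cc1cn[n:11](C)[cH:8]1`
`Cc1cn(C)[n:4][cH:7]1`
`C[n:11]1nc[c:2]([CH3:6])[cH:8]1`

What can be read off the drawing before any number is asked for? The reactant `Cc1cnn(C)c1` is a five-membered ring with two neighbouring nitrogen atoms and three carbon atoms. N11 bears a methyl group, N4 bears no substituent, and C2 carries the methyl group C6. C7 sits between C2 and N4 and holds H7. C8 sits between C2 and N11 and holds H8.

Three shifts to a neighbouring ring atom are drawn for this one molecule. In channel 2, `Cc1cn(C)[n:4][cH:7]1>>Cc1[cH+]n(C)[nH:4][c-:7]1`, C7-H7 breaks and N4-H7 forms. In channel 1, `Cc1cn[n:11](C)[cH:8]1>>CC1=[C-:8][NH+:11](C)N=C1`, C8-H8 breaks and N11-H8 forms. In channel 3, `C[n:11]1nc[c:2]([CH3:6])[cH:8]1>>C[N:11]1[N-]C=[C+:2][C@H:8]1[CH3:6]`, C2-C6 breaks and C8-C6 forms. Each product is drawn with a positive and a negative formal charge.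

What would one say of the barriers from the drawings alone? The forecaster reasoned that N4 has an in-plane lone pair outside the ring's sextet and could take up H7 without drawing a pair out of the ring. It expected channel 2 to have the smallest barrier of the three. The forecaster argued that the lone pair of N11 would have to be withdrawn from conjugation and that N11 would become a four-coordinate centre with a methyl group on it. Channel 1 should therefore come above channel 2, in the forecaster's view. The forecaster thought that a methyl group would bridge two carbon atoms less readily than a hydrogen atom does. It judged the product of channel 3 to be the poorest and expected that barrier to be the largest.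

To test this one has to know what the energies mean: the level is ωB97X-D3/def2-TZVP in the gas phase and the energies are given in electronic energy, unless something else is named; a barrier is counted from the reactant as the data set optimised it. The energies at ωB97X-D3/def2-TZVP are those of the data set of Grambow, Pattanaik and Green; the set checked for each saddle point that the motion of the imaginary mode fits the bonds that change and reports no path followed down from any of them; bond orders, charges and any energy named at B3LYP-D3(BJ)/def2-SVP are ours, on the data set's geometries. On the ranking, the blind forecast that the barriers would rise in the order channel 2, channel 1 and channel 3 holds: in rising order of the barrier in electronic energy at ωB97X-D3/def2-TZVP in the gas phase (above the reactant as the data set optimised it): channel 2, 81.6 kcal/mol; channel 1, 88.1 kcal/mol; channel 3, 94.7 kcal/mol.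

How wide is the gap between the two hydrogen shifts? Here the barrier in electronic energy at ωB97X-D3/def2-TZVP in the gas phase (above the reactant as the data set optimised it) of channel 2 lies 6.5 kcal/mol below that of channel 1. No winner is named among these channels: the data set holds further channels from this reactant that are not told here.

What does each saddle point look like? A word on the measure comes before the answer: the bond orders are of Wiberg's kind, in the IAO basis, at B3LYP-D3(BJ)/def2-SVP on the data set's geometries. Channel 2 has lengths of 1.19 Å for N4-H7 and 1.35 Å for C7-H7 at the transition state of channel 2; there N4-H7 has made 55% of its change in bond order, and C7-H7 has made 59% of its change in bond order. Channel 1 shows lengths of 1.19 Å for N11-H8 and 1.37 Å for C8-H8 at the transition state of channel 1, and C8-H8 and N11-H8 are about equally far along at the transition state of channel 1. For the methyl shift, C8-C6 at the transition state of channel 3, 1.76 Å, is shorter than C2-C6, 1.92 Å, and C8-C6 and C2-C6 are about equally far along at the transition state of channel 3.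

Where does each saddle point stand between its two sides? In the calculation the transition state of channel 2 is central, the transition state of channel 1 is central, and the transition state of channel 3 is late.

And how do the product sides compare? The computed values run in rising order of the reaction energy in electronic energy at ωB97X-D3/def2-TZVP in the gas phase (between the two sides as the data set optimised them): channel 2, 49.7 kcal/mol; channel 1, 72.2 kcal/mol; channel 3, 76.7 kcal/mol.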